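`CS[C@@H]1C[C@:7]2(C)[N:1]=[CH:4][C@H:6]1[N:5]=[N:2]2>>CS[C@@H]1C[C:7](C)=[N:1][CH:4]=[CH:6]1.[N:5]#[N:2]`

`CS[C@@H]1C[C@:7]2(c3ccccc3)[N:1]=[CH:4][C@H:6]1[N:5]=[N:2]2>>CS[C@@H]1C[C:7](c2ccccc2)=[N:1][CH:4]=[CH:6]1.[N:5]#[N:2]`

Taken from left to right as drawn, each of the two reactions is a retro-Diels-Alder loss of dinitrogen from the bridged adduct of an azine and an alkene or allene.

Both the methyl member and the phenyl member have one bridged molecule on the left-hand side and two molecules on the right-hand side: a six-membered ring holding one nitrogen atom, and dinitrogen. On the left-hand side, C7 and C6 are the bridgeheads, and three bridges of two atoms each run between them: N1 and C4, N2 and N5, and a pair of carbons, one of which bears a methylthio group. In both members, two bonds of the left-hand side are gone on the right-hand side: C7-N2 breaks and N5-C6 breaks. N2 and N5 stand apart as dinitrogen on the right-hand side, and the remaining two bridges make up the ring, with C7 and C6 in it. The right-hand side has no link between atoms that are unlinked on the left-hand side; its new bonds are added bonds between atoms already joined. C7-N1 rises to a double bond, C6-C4 rises to a double bond and N2-N5 rises to a triple bond, whereas C4-N1 drops to a single bond. The one group that differs stands on C7: a methyl group in the methyl member, a phenyl group in the phenyl member. On the left-hand side this group sits on a bridgehead, an atom whose bonds change. On the right-hand side it sits on the carbon of the C7-N1 double bond, again on such an atom.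

A difference of 1.0 kcal/mol or less is too close to call; above that, the lower reaction energy is the more negative or less positive one; structures are not part of the comparison: reactants and products are those optimised at B3LYP-D3(BJ)/def2-SVP for both levels; gas phase and electronic energy are common to the four reaction energies; either member's reaction energy is a difference between the separate, relaxed molecules of the two sides: right-hand side less left-hand side.

For the reaction energy at B3LYP-D3(BJ)/def2-SVP the calculation returns -35.2 kcal/mol for the methyl member and -39.1 kcal/mol for the phenyl member; the difference comes to 3.9 kcal/mol, and the lower value belongs to the phenyl member.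

The methyl member has a reaction energy of -40.5 kcal/mol at B3LYP-D3(BJ)/def2-TZVP, the phenyl member one of -44.4 kcal/mol; the two differ by 3.9 kcal/mol, with the phenyl member the lower.

Run the phenyl member's reaction forwards and the methyl member's backwards, on paper: the energy of that exchange is the phenyl member's reaction energy less the methyl member's.

The shifts from B3LYP-D3(BJ)/def2-SVP to B3LYP-D3(BJ)/def2-TZVP are -5.3 kcal/mol (the methyl member) and -5.3 kcal/mol (the phenyl member): the difference stays at -3.9 kcal/mol, the same to the tenth.

For this class the count runs over 416 pairs, which draw on 385 reactions: by size, reaction energies shift by 5.7 kcal/mol in the median and differences change by 0.2 kcal/mol; eight in ten differences change by no more than 0.5 kcal/mol; of 191 pairs with a lower member at B3LYP-D3(BJ)/def2-SVP, that member is still the lower at B3LYP-D3(BJ)/def2-TZVP in 182, the other one in none, and the call is too close in 9; this pair is one of the pairs counted for the class.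

For a pair of the class that was not counted, take the difference as it stands at B3LYP-D3(BJ)/def2-SVP and use that value at B3LYP-D3(BJ)/def2-TZVP: eight pairs out of ten stay within 0.5 kcal/mol; in 182 of the 191 ranked pairs the lower member stays the same; for a single reaction energy the median shift is 5.7 kcal/mol: at least twice a difference's 0.2 kcal/mol; the 0.5 kcal/mol reflects how the differences scatter, not how accurate either level is.

The rule holds exactly here: the difference is the same to the tenth at both settings; and the phenyl member keeps the lower reaction energy from B3LYP-D3(BJ)/def2-SVP to B3LYP-D3(BJ)/def2-TZVP.

How often such an estimate holds was counted on some computed cases of the class; for further cases it may hold less often.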